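The bonds to be made and broken are read from the labelled reaction `CC(C)(C)OC(=O)[CH:3]=[N+:6]=[N-:4].N#C[C:8]#[C:7]C#N>>CC(C)(C)OC(=O)[C@H:3]1[N:6]=[N:4][C:7](C#N)=[C:8]1C#N`. The step drawn here, read from left to right, is a 1,3-dipolar cycloaddition of a diazo compound to an alkyne. Two bonds form, C3-C8 and N4-C7. The new bond C3-C8 links the diazo carbon to one carbon of the alkyne, and the new bond N4-C7 links the terminal nitrogen to the other. No bond between the labelled atoms breaks: C3-N6 drops to a single bond, and C8-C7 drops to a double bond. The diazo compound is a tert-butyl ester: C3 carries one hydrogen and the carbonyl carbon of the ester group, and it is joined to N6, which in turn is joined to the terminal N4. As drawn, N6 bears the formal positive charge and N4 the formal negative charge. In the alkyne, C7 and C8 are joined by the triple bond, and each of these two carbons bears one cyano group. The product is a five-membered ring of C3, N6, N4, C7 and C8, and it is drawn with no formal charges. Its C3 has four different neighbours, namely hydrogen, the ester group, N6 and C8, and it is drawn as a stereocentre of one configuration. At the saddle point the reacting atoms form a ring of five atoms, with the carbonyl group on C3 s-cis: its oxygen lies on the same side of its bond to C3 as the double bond C3-N6. Every barrier here is an electronic energy at B3LYP-D3(BJ)/def2-SVP; every structure stays as optimised in the gas phase; a solvent model changes the energy alone; every barrier is taken from the separated molecules. From the gas phase to a conductor-like polarizable continuum model of toluene this step's barrier goes from 8.8 kcal/mol to 8.1 kcal/mol; that makes a shift of -0.7 kcal/mol. Taking the 739 counted steps of the class together, eight of ten shifts lie from +0.1 kcal/mol to +1.7 kcal/mol, around a median of +1.0 kcal/mol; this step belongs to those counted and lies below that span. When a further step of the class is taken up, the barrier in the gas phase plus 1.0 kcal/mol serves as the estimate of the one in the conductor-like model of toluene, in most cases within 0.9 kcal/mol, the span's greatest distance from the median; the margin takes up the spread of the shift: how near a continuum model comes to a real solvent is another matter; at 0.9 kcal/mol the margin is over half of the median's 1.0 kcal/mol: the rule says which way the barrier shifts rather than how far. This step's barrier by the rule is 8.8 kcal/mol plus 1.0 kcal/mol, which is 9.8 kcal/mol; computed in the conductor-like model of toluene, the barrier is 8.1 kcal/mol; the two lie 1.7 kcal/mol apart, outside the margin; the barrier in the gas phase, left as it is, lies 0.7 kcal/mol from the value computed in the conductor-like model of toluene: nearer than the rule's estimate.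

How often such an estimate holds was counted on some computed cases of the class; for further cases it may hold less often.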